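Which groups sit on the reacting atoms can be read straight from the drawing: `CC(=O)OC[C:4](=[O:6])[N-:3][N+:1]#[C:2]c1ccccc1>>CC(=O)OC[c:4]1[o:6][c:2](-c2ccccc2)[n:1][n:3]1`. C2 carries a phenyl ring and is triply bonded to N1, which bears the positive charge. N3, next to N1, bears the negative charge and is joined to the carbonyl carbon C4. C4 holds O6 and a methylene group, and that methylene carries the acetate ester. As drawn, from left to right, this step is a ring closure of an N-acyl nitrile imine to a 1,3,4-oxadiazole. One new bond is drawn, C2-O6, and it closes a ring of five atoms, so the phenyl ring and the ester side chain end up as groups on that ring. Along the way N1-C2 drops to a double bond, C4-O6 drops to a single bond and N3-C4 rises to a double bond.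

The saddle point and the minima on both sides were optimised at B3LYP-D3(BJ)/def2-SVP, and each other level below is a single point on those geometries. How high is the barrier to closing the ring? How much energy does the step release, and how far do both figures differ from one level to the next?

Energies are given in electronic energy at B3LYP-D3(BJ)/def2-SVP in the gas phase, unless something else is named, and a barrier is counted from the reactant at its lowest located minimum. The calculation gives a barrier in electronic energy above the reactant at its lowest located minimum at B3LYP-D3(BJ)/def2-SVP in the gas phase that comes to 7.1 kcal/mol. The step as a whole carries a reaction energy of -29.9 kcal/mol in electronic energy between the separate, relaxed molecules of the two sides at B3LYP-D3(BJ)/def2-SVP in the gas phase.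

The first single point changes the basis set alone. There the ring closure has a barrier in electronic energy above the reactant at its lowest located minimum at B3LYP-D3(BJ)/def2-TZVP//B3LYP-D3(BJ)/def2-SVP in the gas phase that comes to 7.0 kcal/mol, and the step carries a reaction energy of -28.9 kcal/mol in electronic energy between the separate, relaxed molecules of the two sides at B3LYP-D3(BJ)/def2-TZVP//B3LYP-D3(BJ)/def2-SVP in the gas phase. Set against B3LYP-D3(BJ)/def2-SVP, B3LYP-D3(BJ)/def2-TZVP//B3LYP-D3(BJ)/def2-SVP moves the barrier, counted from the reactant at its lowest located minimum, by 0.1 kcal/mol, which counts as about the same, both in electronic energy in the gas phase.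

The next pair of levels brings in a second functional, with the two basis sets in the same order. The first of the pair has a barrier in electronic energy above the reactant at its lowest located minimum at PBE0-D3(BJ)/def2-SVP//B3LYP-D3(BJ)/def2-SVP in the gas phase that comes to 7.5 kcal/mol. Beside it stands a reaction energy of -34.1 kcal/mol in electronic energy between the separate, relaxed molecules of the two sides at PBE0-D3(BJ)/def2-SVP//B3LYP-D3(BJ)/def2-SVP in the gas phase. Set against B3LYP-D3(BJ)/def2-SVP, PBE0-D3(BJ)/def2-SVP//B3LYP-D3(BJ)/def2-SVP moves the barrier, counted from the reactant at its lowest located minimum, by 0.4 kcal/mol, which counts as about the same, both in electronic energy in the gas phase. The second of the pair has a barrier in electronic energy above the reactant at its lowest located minimum at PBE0-D3(BJ)/def2-TZVP//B3LYP-D3(BJ)/def2-SVP in the gas phase that comes to 7.1 kcal/mol. Beside that stands a reaction energy of -34.7 kcal/mol in electronic energy between the separate, relaxed molecules of the two sides at PBE0-D3(BJ)/def2-TZVP//B3LYP-D3(BJ)/def2-SVP in the gas phase. Set against B3LYP-D3(BJ)/def2-SVP, PBE0-D3(BJ)/def2-TZVP//B3LYP-D3(BJ)/def2-SVP moves the barrier, counted from the reactant at its lowest located minimum, by 0.1 kcal/mol, which counts as about the same, both in electronic energy in the gas phase.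

The last two levels use a third functional, each with its own basis set. One of them has a barrier in electronic energy above the reactant at its lowest located minimum at ωB97X-D/def2-SVP//B3LYP-D3(BJ)/def2-SVP in the gas phase that comes to 7.6 kcal/mol. For the whole step it has a reaction energy of -35.6 kcal/mol in electronic energy between the separate, relaxed molecules of the two sides at ωB97X-D/def2-SVP//B3LYP-D3(BJ)/def2-SVP in the gas phase. Set against B3LYP-D3(BJ)/def2-SVP, ωB97X-D/def2-SVP//B3LYP-D3(BJ)/def2-SVP moves the barrier, counted from the reactant at its lowest located minimum, by 0.4 kcal/mol, which counts as about the same, both in electronic energy in the gas phase. The other has a barrier in electronic energy above the reactant at its lowest located minimum at ωB97X-D/6-311+G(d,p)//B3LYP-D3(BJ)/def2-SVP in the gas phase that comes to 7.0 kcal/mol. For the whole step it has a reaction energy of -34.6 kcal/mol in electronic energy between the separate, relaxed molecules of the two sides at ωB97X-D/6-311+G(d,p)//B3LYP-D3(BJ)/def2-SVP in the gas phase. Set against B3LYP-D3(BJ)/def2-SVP, ωB97X-D/6-311+G(d,p)//B3LYP-D3(BJ)/def2-SVP moves the barrier, counted from the reactant at its lowest located minimum, by 0.1 kcal/mol, which counts as about the same, both in electronic energy in the gas phase.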